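Here is the step on the board: `C[C:5](=[CH2:9])[C:7](C#N)=[N+:8]=[N-:1]>>C[C:5]1=[C:7](C#N)[N:8]=[N:1][CH2:9]1`. Let us start with the groups around the reacting atoms. A cyano group sits on C7, the carbon that carries the diazo unit, and a methyl group sits on C5, right next to it. C5 also holds the methylene end, C9, and the terminal nitrogen of the diazo unit is N1. We need one new bond, C9-N1, and we see no bond that has to break. On the drawn structures C5-C7 rises to a double bond, and C9-C5 and C7-N8 each drop to a single bond. The product is a five-membered ring with two nitrogens in it. As drawn, from left to right, this step is a 1,5-electrocyclisation of a vinyldiazo compound to a 3H-pyrazole.

What would we look for from these structures alone? The forecaster reasoned that the step should release energy and that the transition state should come early with C9-N1 still long. The forecaster thought that the cyano group should stabilise the open diazo reactant and make N1 a less willing nucleophile, which should push the barrier up. It reasoned that the lowest minimum of the reactant should be an extended conformer and that this would add to the barrier.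

Now we go to the saddle point and ask how far the new bond has come. The optimised structure has C9-N1 at 2.19 Å at the transition state. The forecast of 2.20 Å for C9-N1 is 0.01 Å longer than the calculated value and counts as a hit. We want bond orders next, and charges are IAO charges and bond orders are Wiberg bond orders in the IAO basis, at B3LYP-D3(BJ)/def2-SVP. The new bond carries a bond order of 0.44 for C9-N1 at the transition state. C9-N1 has made 40% of its change in bond order, and this is an early transition state. For the other bonds in the chain, the calculation has a bond order of 1.31 for C5-C7 at the transition state, a bond order of 1.44 for C9-C5 and a bond order of 2.14 for N8-N1. The path runs in one stage.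

How high is the climb, then? Unless something else is named, an energy here is an electronic energy at PBE0-D3(BJ)/def2-TZVP on geometries from B3LYP-D3(BJ)/def2-SVP in the gas phase, and a barrier is counted from the reactant at its lowest located minimum. For this ring closure we find a 23.8 kcal/mol barrier in electronic energy above the reactant at its lowest located minimum at PBE0-D3(BJ)/def2-TZVP//B3LYP-D3(BJ)/def2-SVP in the gas phase. The blind forecast of 23.0 kcal/mol for the barrier in electronic energy above the reactant at its lowest located minimum at PBE0-D3(BJ)/def2-TZVP//B3LYP-D3(BJ)/def2-SVP in the gas phase lies 0.8 kcal/mol under the calculated value and counts as a hit. And where does the step end? The two sides stand apart by a -13.4 kcal/mol reaction energy in electronic energy between the separate, relaxed molecules of the two sides at PBE0-D3(BJ)/def2-TZVP//B3LYP-D3(BJ)/def2-SVP in the gas phase.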